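The forecaster could see the two drawn structures, the open chain `C/[N:6]=[C:1](C)\[CH:5]=[CH:9]\N` and the ring `C[N:6]1[C:1](C)=[CH:5][CH:9]1N`, together with the bonds that change. It could see no energy, no distance and no bond order.

What do the drawings alone settle? C9 and N6 are the two ends of a chain of four atoms, N6, C1, C5 and C9. C9-N6 forms, so a ring of four atoms closes. C1-N6 drops to a single bond, C1-C5 rises to a double bond, and C5-C9 drops to a single bond. An amino group stands on C9, a methyl group on C1 and another on N6. No bond breaks.

How high should the barrier be? The forecaster reasoned that the small unsaturated ring would cost energy. It reasoned also that the amino group on C9 would share its electrons along the chain with N6, and that this sharing would be given up once C9 became tetrahedral. Both effects were expected to push the barrier above that of a plain diene.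

Where on the path should the transition state lie? The forecaster expected a late one, since the closure would cost energy and would end in a small ring. The chain should by then be folded and its ends rotated. For the new bond it expected a length somewhat under that of the all-carbon case, because it thought of nitrogen as the smaller atom.

What does the saddle point look like? In the calculation the path has a single stage, and the saddle point has a single imaginary frequency of 427i cm-1. The ring of four atoms shows a C9-N6 distance of 2.18 Å at the transition state, and the closed ring has a C9-N6 distance of 1.54 Å at the product end of the path.

How far have the bonds changed there? For what comes next, the charges are IAO charges and the bond orders are of Wiberg's kind, in the IAO basis, at B3LYP-D3(BJ)/def2-SVP. The calculation gives C9-N6 with a bond order of 0.42 at the transition state, and C9-N6 has made 43% of its change in bond order. Along the chain it gives C1-N6 with a bond order of 1.28, C1-C5 with a bond order of 1.57 and C5-C9 with a bond order of 1.20.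

What does the closure cost? A word on the convention: what follows is electronic energy at ωB97M-V/def2-TZVP on geometries from B3LYP-D3(BJ)/def2-SVP in the gas phase wherever nothing else is named, with each barrier counted from the minimum at the reactant end of the path. The calculation gives a barrier of 43.3 kcal/mol in electronic energy above the minimum at the reactant end of the path at ωB97M-V/def2-TZVP//B3LYP-D3(BJ)/def2-SVP in the gas phase. For the whole step it gives a reaction energy of 15.4 kcal/mol in electronic energy between the minima at the two ends of the path at ωB97M-V/def2-TZVP//B3LYP-D3(BJ)/def2-SVP in the gas phase.

Now the guesses, one at a time. On the energy, the blind forecast of 40.0 kcal/mol for the barrier in electronic energy above the minimum at the reactant end of the path at ωB97M-V/def2-TZVP//B3LYP-D3(BJ)/def2-SVP in the gas phase came out 3.3 kcal/mol too low.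

On the length of the new bond, the blind forecast of 2.02 Å for C9-N6 at the transition state came out 0.16 Å too short.

On the place of the saddle point along the path, the blind forecast that the transition state would be late does not hold: this is a central transition state.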